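Look first at what sits on the reacting atoms. One partner is ethylene, `[CH2:2]=[CH2:9]`, two methylene ends, C2 and C9, with nothing else attached. The other is `[H]/N=[C:5](\C(N)=O)[OH:3]`. Its carbon C5 carries three things: a double bond to a nitrogen that bears one hydrogen, a hydroxyl group through O3, and a primary amide group as neighbour. The product is `[H]/N=[C:5](\C(N)=O)[CH2:2][CH2:9][OH:3]`. What has to happen to get there? C2-C5 forms, C9-O3 forms, and C5-O3 breaks, while C9-C2 drops to a single bond. The two ethylene carbons end up between C5 and the hydroxyl oxygen, and the reacting atoms C2, C9, O3 and C5 form a ring of four atoms at the transition state.

What would you say about this from the drawing alone? A forecaster who saw only the structures expected a very large barrier. The forecaster reasoned that the hydroxyl lone pair is conjugated with the imine on the reactant side, and that ethylene has no activating substituent. It reasoned that a reorganisation of sigma bonds across so small a ring should be electronically unfavourable. The forecaster thought C5 the most electrophilic centre, so C2-C5 should develop before C9-O3. The oxygen was expected to swing across to C9 only afterwards. The forecaster argued that the heavy distortion of the conjugated framework should push the transition state late. It pictured the oxygen shift as a distinct second phase, so the path should run in two stages through one saddle.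

Now walk along the path with me, from the reactant end. Two conventions come with us: charges are IAO charges and bond orders are Wiberg bond orders in the IAO basis, and barriers are counted from the complex of the two partners; unless something else is named they are given in electronic energy, in the gas phase, at B3LYP-D3(BJ)/def2-SVP.

Where do the four ring atoms stand at the start of the stretch? Watch the two contacts from ethylene and the carbon-oxygen bond of the other partner: at 3% of the stretch of the path in which the bonds change the electronic energy at B3LYP-D3(BJ)/def2-SVP in the gas phase is 30.3 kcal/mol above the complex of the two partners, with C2-C5 at 2.34 Å (bond order 0.06), C9-O3 at 2.21 Å (0.04), C5-O3 at 1.36 Å (1.03).

Keep your eye on the same three bonds and move on to the top of the profile. There, at 42% of that stretch the energy is 62.5 kcal/mol, with C2-C5 at 1.88 Å (bond order 0.53), C9-O3 at 1.82 Å (0.49), C5-O3 at 1.52 Å (0.76). For this step the calculation finds a barrier in electronic energy above the complex of the two partners at B3LYP-D3(BJ)/def2-SVP in the gas phase that comes to 62.5 kcal/mol. A single-point energy on the same geometry yields a barrier in electronic energy above the complex of the two partners at ωB97M-V/def2-TZVP//B3LYP-D3(BJ)/def2-SVP in the gas phase that comes to 64.4 kcal/mol. On the height of the climb, the blind forecast of 66.0 kcal/mol for the barrier in electronic energy above the complex of the two partners at B3LYP-D3(BJ)/def2-SVP in the gas phase lies 3.5 kcal/mol over the calculated value.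

Where on the path is that saddle? The blind forecast that the transition state would be late does not hold: judged by how far the bond changes have come, the transition state is central.

Which bonds can be put in a sequence? Comparing the new carbon-carbon bond with the bond that is given up, along the path C5-O3 lags behind C2-C5. For the two bonds to ethylene, the blind forecast that C2-C5 would change before C9-O3 along the path stays open: the calculation does not settle it.

And how many phases does the path have? As to its shape, the forecast that the path would run in two stages does not hold: the path runs in one stage.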